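`COC(=O)c1ccc(/[CH:1]=[CH:3]\[CH2:4][N:6]=[N+:9]=[N-:7])cc1>>COC(=O)c1ccc([C@H:1]([CH:3]=[CH2:4])[N:7]=[N+:9]=[N-:6])cc1`

`CC(C)(C)/[CH:1]=[CH:3]\[CH2:4][N:6]=[N+:9]=[N-:7]>>CC(C)(C)[C@H:1]([CH:3]=[CH2:4])[N:7]=[N+:9]=[N-:6]`

Each of the two reactions drawn here, read from left to right, is a [3,3]-sigmatropic shift of an allylic azide (Winstein rearrangement).

What stays the same in both reactions is the reacting frame: an allyl unit of three carbons, C1, C3 and C4, and an azide chain of three nitrogens, N6, N9 and N7, with N9 in the middle. Each starting molecule has a double bond between C1 and C3. C4 is a methylene carbon that carries the azide through N6, and N7 is the free end of the chain.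

In both the 4-(methoxycarbonyl)phenyl member and the tert-butyl member, N7-C1 forms and N6-C4 breaks. In the same step, C3-C1 drops to a single bond and C4-C3 rises to a double bond. The azide is drawn as an unbranched chain on both sides, with its ends exchanged: N7 is now the attached atom and N6 the free end.

The one group that is changed stands directly on C1, an atom that gains a bond to nitrogen and keeps its bond to C3 as a single bond. In the 4-(methoxycarbonyl)phenyl member, it is a benzene ring bonded to C1, with a methyl ester at the ring position opposite. In the tert-butyl member, it is a carbon bearing three methyl groups.

Each product is an allylic azide, an isomer of its reactant. Its C1 bears hydrogen, the azide, the changed group and a vinyl group made of C3 and C4.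

At 1.0 kcal/mol or less a gap counts as too close to call; every barrier below is an electronic energy at B3LYP-D3(BJ)/def2-SVP; one set of geometries, from the gas phase, serves both media; the zero of both barriers is the reactant at its lowest located minimum.

The barriers in the gas phase are 26.6 kcal/mol for the 4-(methoxycarbonyl)phenyl member and 24.3 kcal/mol for the tert-butyl member, a gap of 2.3 kcal/mol with the tert-butyl member as the lower.

The 4-(methoxycarbonyl)phenyl member's barrier stands at 25.9 kcal/mol and the tert-butyl member's at 23.5 kcal/mol in a conductor-like polarizable continuum model of toluene; the gap is 2.4 kcal/mol, and the lower barrier is the tert-butyl member's.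

Set against the gas phase, the conductor-like model of toluene moves the 4-(methoxycarbonyl)phenyl member's barrier by -0.7 kcal/mol and the tert-butyl member's by -0.8 kcal/mol; with its sign, as the tert-butyl member's barrier less the 4-(methoxycarbonyl)phenyl member's, the gap reads -2.3 kcal/mol and then -2.4 kcal/mol: a move of 0.1 kcal/mol.

Across 106 counted pairs of 82 reactions in this class, 0.8 kcal/mol is the median size of a barrier's move and 0.7 kcal/mol that of a gap's; eight of ten gaps move by 1.0 kcal/mol or less; 92 of the pairs have a gap that is called in the gas phase: in the conductor-like model of toluene the order is kept in 91 of these, turned round in none and too close to call in 1; the count takes in this pair too.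

If a further pair of this class is in question, the gap in the conductor-like model of toluene is usually found within 1.0 kcal/mol of the gap in the gas phase; a single barrier moves further, though by less than twice as much: 0.8 kcal/mol in the median against 0.7 kcal/mol; how true the continuum model is lies outside these numbers.

This pair's gap moves by 0.1 kcal/mol, within the allowance of 1.0 kcal/mol; and the order stands: the lower barrier is the tert-butyl member's in the gas phase and in the conductor-like model of toluene.

How often such an estimate holds was counted on some computed cases of the class; for further cases it may hold less often.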